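For the step `C/[CH:4]=[CH:3]/[CH2:8][O:1]/[CH:6]=[CH:2]/Oc1ccccc1>>C[C@H:4]([CH:3]=[CH2:8])[C@@H:2](Oc1ccccc1)[CH:6]=[O:1]`, how far does the computed barrier differ from one level of theory to another?

The bond C2-C4 has to form and the bond O1-C8 has to break. In the reactant, O1 is joined to C6 and to C8. C6 is double-bonded to C2, which carries the phenoxy group, and C8 is joined to C3, which is double-bonded to C4, which carries the methyl group. On the way to the product, C6-O1 rises to a double bond and C8-C3 rises to a double bond, while C2-C6 drops to a single bond and C3-C4 drops to a single bond. The step drawn here, read from left to right, is a Claisen-type [3,3]-sigmatropic rearrangement of an allyl vinyl or allyl aryl ether, sulfide or amine.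

The saddle point and the minima on both sides were optimised at B3LYP-D3(BJ)/def2-SVP, and at the saddle point the reacting atoms form a ring of six atoms, in a boat shape. Every other level named here is a single point on those geometries. How high is the barrier at the geometry's own level, and what reaction energy goes with it?

The setting, unless another is named: electronic energy, B3LYP-D3(BJ)/def2-SVP, the gas phase, with a barrier measured from the reactant at its lowest located minimum. The calculation arrives at a 25.8 kcal/mol barrier at B3LYP-D3(BJ)/def2-SVP in the gas phase, in electronic energy, above the reactant at its lowest located minimum. For the overall step it arrives at a reaction energy of -16.8 kcal/mol at B3LYP-D3(BJ)/def2-SVP in the gas phase, in electronic energy, between the reactant and the product, each at its lowest located minimum.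

What do the single points give? The first of them returns a 28.2 kcal/mol barrier at B3LYP/6-31G(d)//B3LYP-D3(BJ)/def2-SVP in the gas phase, in electronic energy, above the reactant at its lowest located minimum. For the overall step it returns a reaction energy of -14.5 kcal/mol at B3LYP/6-31G(d)//B3LYP-D3(BJ)/def2-SVP in the gas phase, in electronic energy, between the reactant and the product, each at its lowest located minimum. Set against B3LYP-D3(BJ)/def2-SVP, B3LYP/6-31G(d)//B3LYP-D3(BJ)/def2-SVP raises the barrier, counted from the reactant at its lowest located minimum, by 2.4 kcal/mol; both barriers are in electronic energy in the gas phase.

A second single point, in the same basis set, yields a 24.9 kcal/mol barrier at B3LYP-D3(BJ)/6-31G(d)//B3LYP-D3(BJ)/def2-SVP in the gas phase, in electronic energy, above the reactant at its lowest located minimum. Its value for the overall step is a reaction energy of -17.5 kcal/mol at B3LYP-D3(BJ)/6-31G(d)//B3LYP-D3(BJ)/def2-SVP in the gas phase, in electronic energy, between the reactant and the product, each at its lowest located minimum. Set against B3LYP-D3(BJ)/def2-SVP, B3LYP-D3(BJ)/6-31G(d)//B3LYP-D3(BJ)/def2-SVP moves the barrier, counted from the reactant at its lowest located minimum, by 0.9 kcal/mol: the two values count as about the same; both barriers are in electronic energy in the gas phase.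

What happens on passing to ωB97X-D/def2-SVP, which shares its basis set with the geometry's level? This single point yields a 34.3 kcal/mol barrier at ωB97X-D/def2-SVP//B3LYP-D3(BJ)/def2-SVP in the gas phase, in electronic energy, above the reactant at its lowest located minimum. The overall step stands at a reaction energy of -18.5 kcal/mol at ωB97X-D/def2-SVP//B3LYP-D3(BJ)/def2-SVP in the gas phase, in electronic energy, between the reactant and the product, each at its lowest located minimum. Set against B3LYP-D3(BJ)/def2-SVP, ωB97X-D/def2-SVP//B3LYP-D3(BJ)/def2-SVP raises the barrier, counted from the reactant at its lowest located minimum, by 8.5 kcal/mol; both barriers are in electronic energy in the gas phase.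

The same functional in a further basis set is the next single point, with a 31.7 kcal/mol barrier at ωB97X-D/6-311+G(d,p)//B3LYP-D3(BJ)/def2-SVP in the gas phase, in electronic energy, above the reactant at its lowest located minimum. The overall step now stands at a reaction energy of -20.2 kcal/mol at ωB97X-D/6-311+G(d,p)//B3LYP-D3(BJ)/def2-SVP in the gas phase, in electronic energy, between the reactant and the product, each at its lowest located minimum. Set against B3LYP-D3(BJ)/def2-SVP, ωB97X-D/6-311+G(d,p)//B3LYP-D3(BJ)/def2-SVP raises the barrier, counted from the reactant at its lowest located minimum, by 5.9 kcal/mol; both barriers are in electronic energy in the gas phase.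

One level remains, M06-2X/6-311+G(d,p), in that basis set with another functional. Here the calculation has a 33.6 kcal/mol barrier at M06-2X/6-311+G(d,p)//B3LYP-D3(BJ)/def2-SVP in the gas phase, in electronic energy, above the reactant at its lowest located minimum. The overall step comes out with a reaction energy of -18.5 kcal/mol at M06-2X/6-311+G(d,p)//B3LYP-D3(BJ)/def2-SVP in the gas phase, in electronic energy, between the reactant and the product, each at its lowest located minimum. Set against B3LYP-D3(BJ)/def2-SVP, M06-2X/6-311+G(d,p)//B3LYP-D3(BJ)/def2-SVP raises the barrier, counted from the reactant at its lowest located minimum, by 7.8 kcal/mol; both barriers are in electronic energy in the gas phase.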